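Note to self, reacting atoms as drawn in `[CH2:3]=[S+:4][O-:7].C[C:6](C)=[CH:1]c1ccncc1>>C[C:6]1(C)[CH2:3][S:4][O:7][C@@H:1]1c1ccncc1`: C3 is a methylene end bonded to S4, and S4 carries O7. C6 bears two methyl groups. C1 bears one hydrogen and a pyridine ring, attached at the ring carbon opposite the ring nitrogen.

The step drawn here, read from left to right, is a 1,3-dipolar cycloaddition of a sulfine (a thiocarbonyl oxide) to an alkene.

On the left, `[CH2:3]=[S+:4][O-:7]` is the sulfine, a three-atom chain C3, S4, O7 with a double bond C3-S4, a positive formal charge on S4 and a negative one on O7. Its partner `C[C:6](C)=[CH:1]c1ccncc1` is the alkene, with its double bond between C6 and C1 and the pyridine ring directly on C1. On the right stands one neutral molecule, `C[C:6]1(C)[CH2:3][S:4][O:7][C@@H:1]1c1ccncc1`, a saturated ring of five atoms: C6, C3, S4, O7, C1, closing back on C6, with sulfur and oxygen as neighbours. Two bonds form: C3-C6 joins the methylene end to the carbon with the two methyl groups, and O7-C1 joins the oxygen to the carbon with the pyridine ring. C3-S4 drops to a single bond, and C6-C1 drops to a single bond. The formal charges on S4 and O7 are gone. C1 is drawn as a stereocentre in the product.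

The energies are electronic, in the gas phase; only the level of the energy changes: the geometries are those of B3LYP-D3(BJ)/def2-SVP; by reaction energy is meant the difference between the separate, relaxed molecules of the two sides. This step's reaction energy is -34.2 kcal/mol at B3LYP/def2-SVP and -43.5 kcal/mol at B3LYP-D3(BJ)/def2-SVP; that is a shift of -9.3 kcal/mol. Among the 512 steps counted for this class, the median shift is -9.6 kcal/mol, with eight of ten between -11.6 kcal/mol and -7.4 kcal/mol; this step, one of those counted, lies inside that span. With a further step of this class in hand, the class's rule gives its reaction energy at B3LYP-D3(BJ)/def2-SVP as the one at B3LYP/def2-SVP less 9.6 kcal/mol, usually to within 2.2 kcal/mol, that span's farthest reach from its median; that margin is on the change of level alone. Worked on this step, -34.2 kcal/mol less 9.6 kcal/mol makes -43.8 kcal/mol; the value computed at B3LYP-D3(BJ)/def2-SVP is -43.5 kcal/mol; the difference, 0.3 kcal/mol, is inside the margin.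

How often such an estimate holds was counted on some computed cases of the class; for further cases it may hold less often.

The def2-SVP basis is too small for the bonds of oxidised sulfur. On the same geometries the more reliable ωB97M-V/def2-TZVP gives this step a reaction energy of -35.6 kcal/mol.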